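`[Ni:5]([Br:6])(<-[P:3](C(C)C)(C(C)C)C(C)C)[CH2:4][CH2:1]c1c(O)ccc(c1)/C=C(/C(Nc1nnc(Br)s1)=O)C#N`

The organic partner is an arylethyl chain bound to nickel through C4, with C1 carrying the aromatic ring. That ring bears a hydroxyl group and a cyano acrylamide arm, and the amide nitrogen of the arm carries a thiadiazole ring with bromine on it; these groups stay unchanged through the step. The nickel alkyl complex and its alkene hydride product make up the step: `[Ni:5]([Br:6])(<-[P:3](C(C)C)(C(C)C)C(C)C)[CH2:4][CH2:1]c1c(O)ccc(c1)/C=C(/C(Nc1nnc(Br)s1)=O)C#N>>[NiH:5]<-1(<-[P:3](C(C)C)(C(C)C)C(C)C)(<-[CH2:4]=[CH:1]1c1cc(/C=C(\C#N)C(Nc2sc(nn2)Br)=O)ccc1O)[Br:6]`

The drawing shows a beta-hydride elimination at nickel. In the starting complex Ni5 carries triisopropylphosphine and bromide. OrbMol v2 (a neural network potential) supplied the geometries and energies. As the drawing has it, Ni5-H1 forms, and C1-H1 breaks; C1 joins Ni5 as part of the bound alkene. At the start H1 and C1 are held by Ni5 in an agostic contact, which the drawing omits. At the start C4 stands across Ni5 from P3, at the end the former H1 from Br6; rearranged forms were not computed. The complex was taken as a singlet throughout.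

The forecaster had the structures, the type of step, the method and a remark on the start, but no number. The forecaster took the start as a neutral nickel alkyl whose agostic contact already filled the open site, with the C1-H1 bond stretched and much of the work of bringing H1 to the metal done. The forecaster reasoned that only a short slide of H1 onto Ni5 remained, which pointed to a low barrier. Bromide, a weak partner across the metal from H1, was taken to let H1 hold firmly at the transition state and at the end, while the phosphine was credited mainly with crowding that discouraged a tight alkene fit. The aryl ring on C1 seemed doubly helpful, weakening the benzylic C1-H1 bond and conjugating with the growing double bond, and the distant cyano acrylamide arm was thought to improve the alkene as an acceptor from nickel. The forecaster set aside any contact of the hydroxyl group with bromide, judging that it cancelled between the two ends. Trading a carbon-hydrogen bond and a nickel-carbon bond for a nickel hydride and a side-on alkene was judged to cost a little against a well-formed agostic alkyl, and the step looked mildly uphill. The saddle point was placed late, with the forming nickel-hydrogen distance near a true hydride length but a little longer.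

The geometry of the path comes first. In the starting form C1-H1 measures 1.20 Å. In the starting form Ni5-C1 comes to 2.14 Å. Ni5-H1 is 1.44 Å at the top of the barrier, against 1.65 Å in the starting form and 1.42 Å in the final form. The guess for Ni5-H1 in the transition structure, 1.48 Å, proved 0.04 Å too long. C4-C1 goes from 1.48 Å in the starting form to 1.39 Å at the top of the barrier and to 1.36 Å in the final form. In the starting form Ni5-C4 is 1.88 Å, at the top of the barrier 2.01 Å. At the top of the barrier Ni5-P3 comes to 2.20 Å; it is 2.29 Å in the starting form and 2.16 Å in the final form. In the starting form Ni5-Br6 is 2.30 Å, at the top of the barrier 2.36 Å, in the final form 2.39 Å. The angle P3-Ni5-H1 reads 83° at the top of the barrier, against 93° in the starting form and 74° in the final form. The saddle-point length of C1-H1 is left out, as the method fixes it less well.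

OrbMol v2 imitates ωB97M-V/def2-TZVPD; a small network taught at this level on similar steps corrected its electronic energies. Zero-point energy is left out of the electronic energies, while a hydrogen moves in this step. Barriers are counted from the first minimum, in gas-phase electronic energy, except where stated. The path crosses a saddle point 3.7 kcal/mol above the start in electronic energy and presents an activation barrier of 2.6 kcal/mol in free energy (298 K, one atmosphere, low modes treated after Grimme). The barrier comes from one starting conformer. The forecast of 6.5 kcal/mol for the barrier in electronic energy lay 2.8 kcal/mol too high. In free energy at 298 K, the end minus the start is -5.2 kcal/mol. Thermal terms stem from the uncorrected potential. The second minimum sits 4.2 kcal/mol below the first in electronic energy. For the end minus the start in electronic energy the guess stood at 4.0 kcal/mol, 8.2 kcal/mol too high.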